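Which bonds have to be made and broken in `CC(=O)N(C)[C:4]1=[CH:2][CH2:3][CH:10]=[CH:9][CH2:8]1>>CC(=O)N(C)[c:4]1[cH:2][cH:3][cH:10][cH:9][cH:8]1.[H][H]`?

The step drawn here, read from left to right, is a loss of dihydrogen from a cyclohexa-1,4-diene to an arene. The one bond to be made is H3-H8, and the two to be broken are H3-C3 and C8-H8. Let us go through the reactant atom by atom. It is a six-membered ring in which C3 and C8 are the two methylene carbons, each bearing two hydrogens. H3 is on C3, whose ring neighbours are C2 and C10. H8 is on C8, whose ring neighbours are C4 and C9. C4 carries the ring's one substituent, a nitrogen that also bears a methyl group and an acetyl group. C3-C2, C3-C10, C4-C8 and C8-C9 are drawn single in the diene and gain double-bond character in the arene. C2-C4 and C9-C10 are the double bonds of the diene and stand as arene ring bonds in the product. H8 and H3 end up joined to each other as a separate molecule of dihydrogen.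

The level is B3LYP-D3(BJ)/def2-SVP throughout, and the kind of energy is electronic; nothing was optimised in a solvent model: the gas-phase geometries are kept, and the energy in such a model is computed on them as they are; every barrier is taken from the reactant at its lowest located minimum. In the gas phase this step's barrier is 46.6 kcal/mol; in a conductor-like polarizable continuum model of toluene it is 46.7 kcal/mol, a shift of +0.1 kcal/mol with the change of medium. With 117 steps of this class counted, eight of ten shifts lie from -0.3 kcal/mol to -0.1 kcal/mol, around a median of -0.2 kcal/mol; this step is one of the counted; it lies above that span. Turning to a further step of this class, to get the barrier in the conductor-like model of toluene, take 0.2 kcal/mol off the one in the gas phase; the margin that goes with the estimate is 0.1 kcal/mol (so far does the span reach from its median); that margin is on the change of medium alone. Taking this step as the case, 46.6 kcal/mol less 0.2 kcal/mol is 46.4 kcal/mol; computed in the conductor-like model of toluene, the barrier is 46.7 kcal/mol, and that leaves 0.3 kcal/mol, outside the margin; had nothing been taken off, only 0.1 kcal/mol would lie between the two: this step is served better without the rule.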